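The step as drawn: `c1(F)cc(F)ccc1CNC(=O)C[C:6](=[CH2:1])C(=O)NCc1c(cc(cc1)F)F.[C:2](C)(C)C>>Fc1c(CNC(C[C:6](C(=O)NCc2ccc(cc2F)F)[CH2:1][C:2](C)(C)C)=O)ccc(F)c1`. C1 is a plain methylene carbon, with two hydrogens and a double bond to C6. C6 carries an amide carbonyl group directly, and also a methylene group whose next neighbour is a second amide carbonyl. Each amide nitrogen bears a benzyl group with two fluorines on its ring. C2 is the central carbon of the tert-butyl radical and holds three methyl groups.

As drawn, the step is an addition of a carbon radical at the unsubstituted end of an alkene that bears a carbonyl group. One new bond, C1-C2, appears, and no bond is drawn as breaking. C1-C6 turns into a single bond. In the product, C6 carries the unpaired electron, with one amide carbonyl directly beside it.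

The drawing gives no distance and no energy, and a sceptic has to ask for both. How far apart are C1 and C2 at the saddle point? The computation finds C1-C2 measuring 2.33 Å at the transition state and C1-C2 measuring 1.55 Å at the product end. What about the double bond: has C1-C6 stretched at the saddle point, or does it stay close to its length in the reactant? The optimised structures have a C1-C6 separation of 1.33 Å at the reactant end of the path, C1-C6 measuring 1.35 Å at the saddle and C1-C6 measuring 1.49 Å at the path's product end.

Next, what does reaching that geometry cost? For the energies, the scale is gas-phase free energy (Grimme's treatment of low modes, 1 atm and 298 K), from the two partners' complex. The structures and energies were obtained with OrbMol v2 (a neural network potential). The calculation gives a 3.9 kcal/mol barrier. And what of the product side? The step comes with a reaction energy of -24.1 kcal/mol from start to end of the path. The barrier counts from one conformer and arrangement of the partners, and a lower one is not ruled out. The potential was trained to match ωB97M-V with def2-TZVPD.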